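What has to be made and what has to be lost in `C/[CH:4]=[CH:3]/[CH:7]=[CH:8]/Cl.Brc1ccc(C[CH:5]=[O:9])cc1>>C[C@H:4]1[CH:3]=[CH:7][C@@H:8](Cl)[C@@H:5](Cc2ccc(Br)cc2)[O:9]1`? Two bonds form, C8-C5 and C4-O9. No bond breaks outright, yet the drawn bonding shifts along the chain. C5-O9 drops to a single bond, C8-C7 drops to a single bond, C3-C4 drops to a single bond, and C7-C3 rises to a double bond. In the product, O9, C4, C3, C7, C8 and C5 stand in a ring of six atoms, with the methyl group on C4, chlorine on C8 and the bromophenylmethyl group on C5.

The step drawn here, read from left to right, is a hetero-Diels-Alder reaction of a diene with a heterodienophile.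

What must be known before any energy can be read? The level that produced the structures: the saddle point and the minima on both sides were optimised at B3LYP-D3(BJ)/def2-SVP. At the saddle point the reacting atoms form a ring of six atoms, and the transition state is endo. Every other level here is a single point on those geometries. How high is the barrier, then, and how far does its number differ from one level to another?

One convention comes ahead of the first value: unless the sentence names something else, read every energy as electronic energy at B3LYP-D3(BJ)/def2-SVP in the gas phase and every barrier as measured from the separated molecules. For the step, the calculation arrives at a barrier of 12.4 kcal/mol above the separated molecules, in electronic energy at B3LYP-D3(BJ)/def2-SVP in the gas phase. And what separates the two sides? The answer is a reaction energy that comes to -29.8 kcal/mol between the separate, relaxed molecules of the two sides, in electronic energy at B3LYP-D3(BJ)/def2-SVP in the gas phase.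

Does the basis set matter for this saddle point? Take B3LYP-D3(BJ)/6-31G(d), which keeps the functional of the geometry's own level and has another basis set. On those geometries it gives a barrier of 12.5 kcal/mol above the separated molecules, in electronic energy at B3LYP-D3(BJ)/6-31G(d)//B3LYP-D3(BJ)/def2-SVP in the gas phase. For the two sides it gives a reaction energy that comes to -29.6 kcal/mol between the separate, relaxed molecules of the two sides, in electronic energy at B3LYP-D3(BJ)/6-31G(d)//B3LYP-D3(BJ)/def2-SVP in the gas phase. What is the shift? In electronic energy in the gas phase, the change from B3LYP-D3(BJ)/def2-SVP to B3LYP-D3(BJ)/6-31G(d)//B3LYP-D3(BJ)/def2-SVP moves the barrier, counted from the separated molecules, by 0.1 kcal/mol: the two values count as about the same.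

And the functional, with the basis set held? ωB97X-D/def2-SVP has the basis set of the geometry's own level. On the same geometries this level comes to a barrier of 16.3 kcal/mol above the separated molecules, in electronic energy at ωB97X-D/def2-SVP//B3LYP-D3(BJ)/def2-SVP in the gas phase. The two sides stand at a reaction energy that comes to -34.6 kcal/mol between the separate, relaxed molecules of the two sides, in electronic energy at ωB97X-D/def2-SVP//B3LYP-D3(BJ)/def2-SVP in the gas phase. Again the shift has to be asked for. In electronic energy in the gas phase, the change from B3LYP-D3(BJ)/def2-SVP to ωB97X-D/def2-SVP//B3LYP-D3(BJ)/def2-SVP raises the barrier, counted from the separated molecules, by 3.9 kcal/mol.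

Two levels remain, PBE0-D3(BJ)/def2-TZVP and M06-2X/def2-TZVP, with one basis set between them. What does the first of these say? It assigns a barrier of 15.5 kcal/mol above the separated molecules, in electronic energy at PBE0-D3(BJ)/def2-TZVP//B3LYP-D3(BJ)/def2-SVP in the gas phase. For the two sides it has a reaction energy that comes to -31.6 kcal/mol between the separate, relaxed molecules of the two sides, in electronic energy at PBE0-D3(BJ)/def2-TZVP//B3LYP-D3(BJ)/def2-SVP in the gas phase. Its shift reads like this: in electronic energy in the gas phase, the change from B3LYP-D3(BJ)/def2-SVP to PBE0-D3(BJ)/def2-TZVP//B3LYP-D3(BJ)/def2-SVP raises the barrier, counted from the separated molecules, by 3.1 kcal/mol.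

That leaves the second. On the same geometries it assigns a barrier of 20.1 kcal/mol above the separated molecules, in electronic energy at M06-2X/def2-TZVP//B3LYP-D3(BJ)/def2-SVP in the gas phase. Between the two sides stands a reaction energy that comes to -30.2 kcal/mol between the separate, relaxed molecules of the two sides, in electronic energy at M06-2X/def2-TZVP//B3LYP-D3(BJ)/def2-SVP in the gas phase. One question is still open, the shift for this level. In electronic energy in the gas phase, the change from B3LYP-D3(BJ)/def2-SVP to M06-2X/def2-TZVP//B3LYP-D3(BJ)/def2-SVP raises the barrier, counted from the separated molecules, by 7.7 kcal/mol.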